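`C1CC([C:7]([CH:4]=[CH2:1])=[N+:6]=[N-:5])C1`

Look at this one the way you look at a substrate on a route. The carbon C7 carries the diazo group and two carbon groups: a cyclobutyl ring and a vinyl group. There is no hydrogen on C7. N6 is bonded to C7 and holds the formal positive charge; N5 sits at the outer end of the chain and holds the formal negative charge. The vinyl group is C4, bonded to C7 and bearing one hydrogen, and C1, a methylene end with nothing else on it. So C1 and N5 are the two ends of a chain of five atoms, with C4, C7 and N6 between them.

Here is the step: `C1CC([C:7]([CH:4]=[CH2:1])=[N+:6]=[N-:5])C1>>C1CC([C:7]2=[CH:4][CH2:1][N:5]=[N:6]2)C1`. As drawn, from left to right, this step is a 1,5-electrocyclisation of a vinyldiazo compound to a 3H-pyrazole.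

The product holds a five-membered ring next to the four-membered one. C1-N5 is the new bond that closes it. C4-C7 rises to a double bond, and C1-C4 and N6-C7 each drop to a single bond. A double bond is drawn between N6 and N5 on both sides of the arrow. The cyclobutyl ring stays on C7 and takes no part in the drawn changes.

Now the numbers. Unless something else is named, an energy here is an electronic energy at B3LYP-D3(BJ)/def2-SVP in the gas phase, and a barrier is counted from the minimum at the reactant end of the path. The bond orders are of Wiberg's kind, in the IAO basis.

Where on the path does the transition state lie? The transition state lies at 40% of the stretch of the path in which the bonds change. Judged by how far the bond changes have come, the transition state is early. The bond to look at is C1-N5: 40% into the stretch of the path in which the bonds change, the electronic energy at B3LYP-D3(BJ)/def2-SVP in the gas phase stands at 23.7 kcal/mol above the minimum at the reactant end of the path; C1-N5 is 2.22 Å long (bond order 0.44).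

How high is the barrier? The calculation finds a barrier in electronic energy above the minimum at the reactant end of the path at B3LYP-D3(BJ)/def2-SVP in the gas phase that comes to 23.7 kcal/mol. Beside it stands a barrier in electronic energy above the minimum at the reactant end of the path at ωB97M-V/def2-TZVP//B3LYP-D3(BJ)/def2-SVP in the gas phase that comes to 23.8 kcal/mol.

Where does the new bond C1-N5 reach the midpoint of its change? C1-N5 is half changed at 48% of the stretch of the path in which the bonds change. Does the change of the bonds run as one stage or as several? Along the path the bonds change in one stage.

Then the bond to read is C1-N5 once more: 99% into the stretch of the path in which the bonds change, the electronic energy at B3LYP-D3(BJ)/def2-SVP in the gas phase stands at 5.8 kcal/mol below the minimum at the reactant end of the path; C1-N5 is 1.58 Å long (bond order 0.96). The point at 99% of that stretch is not the path's end: its energy stands 3.8 kcal/mol above the minimum at the product end of the path. The step comes out with a -9.6 kcal/mol reaction energy in electronic energy between the minima at the two ends of the path at B3LYP-D3(BJ)/def2-SVP in the gas phase. On the same geometries the more reliable ωB97M-V/def2-TZVP gives this step a reaction energy of -16.9 kcal/mol.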